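Let us put the reactant on the board, `C[C:1](=[C:3](O)O)/[C:6](C)=[CH:8]\C`, and read what sits where. C3 carries two hydroxyl groups and is drawn with a double bond to C1. C1 bears a methyl group and is singly bonded to C6, which bears a methyl group of its own. C6 is drawn with a double bond to C8, and C8 holds one hydrogen and one methyl group. Four carbons in a row, then, every one of them substituted.

From this one reactant we have two ways of closing up. On channel 2, `C[C:1](=[C:3](O)O)/[C:6](C)=[CH:8]\C>>C[C:1]12[C:3](O)(O)[C:6]1(C)[CH:8]2C`, two new bonds appear: C3-C6 forms and C1-C8 forms. The bonds C3-C1 and C6-C8 each drop to a single bond, and the product `C[CH:8]1[C:1]2(C)[C:3](O)(O)[C:6]12C` consists of two three-membered rings that share the bond between C1 and C6. On channel 1, `C[C:1](=[C:3](O)O)/[C:6](C)=[CH:8]\C>>C[C:1]1=[C:6](C)[CH:8](C)[C:3]1(O)O`, one new bond is drawn: C3-C8 forms. There C1-C6 rises to a double bond, C3-C1 and C6-C8 each drop to a single bond, and the product `CC1=C(C)C(O)(O)C1C` is a four-membered ring. In both transition states the reacting atoms make a ring of four.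

What would one say from the drawings alone? The forecaster reasoned that channel 1 is the ordinary thermal ring closure of a diene, with bonding changes that should be smooth. The forecaster argued that channel 2 would have to add the two double bonds to each other crosswise, and, mistakenly, that orbital phases could not stay matched in such a transition state; in fact they can, if one double bond reacts suprafacially and the other antarafacially. It reasoned that a product of two fused three-membered rings should be a poor place to arrive at. The forecaster expected that channel 1 would have the lower barrier, and it expected a wide gap.

Now to the saddle points, beginning with channel 2. For what a bond order means on this board: the bond orders are of Wiberg's kind, in the IAO basis, at B3LYP-D3(BJ)/def2-SVP on the data set's geometries. The geometry of channel 2 shows lengths of 1.57 Å for C3-C6 and 2.21 Å for C1-C8 at the transition state of channel 2. On how much each has changed: C3-C6 has made 83% of its change in bond order, and C1-C8 has made 53% of its change in bond order. Setting the two side by side, C3-C6 is further along than C1-C8 at the transition state of channel 2. As for where this saddle point sits, the transition state of channel 2 is late.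

Channel 1 has a single new bond to ask about, and the calculation gives C3-C8 measuring 2.26 Å at the transition state of channel 1. In bond order, C3-C8 has made 43% of its change in bond order, and the transition state of channel 1 is central.

Now we need energies, and a convention for them: what follows is electronic energy at B3LYP-D3/TZVP in the gas phase wherever nothing else is named, with each barrier counted from the reactant as the data set optimised it on its own. The energies are the RGD1 data set's own, at B3LYP-D3/TZVP; the set assigned each saddle point to its reaction with a trained classifier and reports no path followed from any of them at a DFT level; bond orders and charges are ours, at B3LYP-D3(BJ)/def2-SVP on the data set's geometries. For the two products the calculation says that the reaction energy in electronic energy at B3LYP-D3/TZVP in the gas phase (between the molecules of the two sides, each as the data set optimised it on its own) on channel 1, 8.1 kcal/mol, is lower than that on channel 2, 30.8 kcal/mol.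

On which barrier stands where: the blind forecast that channel 1 would have the lower barrier holds: the barrier in electronic energy at B3LYP-D3/TZVP in the gas phase (above the reactant as the data set optimised it on its own) on channel 1, 47.9 kcal/mol, is lower than that on channel 2, 79.1 kcal/mol. Between the two, the barrier in electronic energy at B3LYP-D3/TZVP in the gas phase (above the reactant as the data set optimised it on its own) of channel 2 lies 31.2 kcal/mol above that of channel 1. On the size of that gap: the blind forecast of 25.0 kcal/mol for the gap by which channel 1 would lie below the other, both barriers taken in electronic energy at B3LYP-D3/TZVP in the gas phase (above the reactant as the data set optimised it on its own), came out 6.2 kcal/mol too small. By these barriers, channel 1 is favoured over channel 2, of the channels that the data set holds from this reactant.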